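Thought starts, on seeing the structures, with the question of which ring carbon meets which alkene carbon: `[cH:3]1[cH:10][n:11][n:4][cH:6][n:2]1.C[Si](C)(C)[C:7](C)=[CH2:1]>>C[Si](C)(C)[C@@:7]1(C)[C@@H:10]2[CH:3]=[N:2][C@@H:6]([N:4]=[N:11]2)[CH2:1]1`. The step drawn here, read from left to right, is a Diels-Alder reaction of an azine with an alkene. Partner A is `[cH:3]1[cH:10][n:11][n:4][cH:6][n:2]1`, which bears N2, C3, N4, C6, C10 and N11, and partner B is `[CH2:1]=[C:7](C)[Si](C)(C)C`, which bears C1 and C7. Partner A is a ring of six atoms. Around that ring the sequence runs C3, C10, N11, N4, C6, N2 and back to C3. C6 stands between N4 and N2, while C10 stands between N11 and C3. The alkene of partner B has two different ends: C7 carries the methyl group and the trimethylsilyl group, and C1 is a methylene end. In the drawn product C10-C7 and C6-C1 are new bonds, and C7 and C1 bridge the ring across C10 and C6. C7-C1 drops to a single bond, N11-N4 rises to a double bond, and C3-N2 rises to a double bond.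

The forecaster reasoned that the polarity of the two partners would set the pairing. The forecaster thought that two nitrogen neighbours would make C6 the most electrophilic ring carbon. It thought that C10 would draw less with only one nitrogen neighbour. The forecaster argued that C1 would be the nucleophilic end and would deliver electron density. The forecaster expected C7 to be the carbocation-stabilising end. The natural pairing should therefore be C6 with C1, and that bond should be short at the transition state. The silyl and methyl groups on C7 should push the ring away, and the C10-C7 contact should stay long. The forecaster pictured one bond well formed and the other barely started, and it pictured the ring only partly deformed. It concluded that the transition state should be central. The forecaster thought that rings of this kind would react with plain alkenes only with moderate difficulty. It judged a silyl alkene a mild donor and not a strong one. Dispersion between the trimethylsilyl group and the ring should lower the barrier, while the substitution at C7 should raise it. From these effects the forecaster inferred a figure for the electronic barrier.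

The calculation locates a saddle point with a single imaginary frequency of 495i cm-1. The path has a single stage. The optimised structure has a C10-C7 distance of 2.22 Å at the transition state. The forecast of 2.85 Å for C10-C7 is 0.63 Å longer than the calculated value. The other new bond comes in with a C6-C1 distance of 2.05 Å. The forecast of 2.10 Å for C6-C1 is 0.05 Å longer than the calculated value and counts as a hit. The product closes the path with a C10-C7 distance of 1.59 Å at the product end of the path and a C6-C1 distance of 1.56 Å.

Charges are IAO charges and bond orders are Wiberg bond orders in the IAO basis. The saddle-point structure carries a bond order of 0.35 for C10-C7 at the transition state and a bond order of 0.45 for C6-C1. Within the ring stand a bond order of 1.63 for N11-N4 and a bond order of 1.63 for C3-N2, and the alkene bond shows a bond order of 1.44 for C7-C1. In terms of progress, C10-C7 has made 39% of its change in bond order, and C6-C1 has made 47% of its change in bond order. On average the two forming bonds stand at 43% of their change in bond order. The blind forecast that the transition state would be central holds: the transition state is central. Turning to the motion across the saddle point, C10-C7 makes up 35% of the stretching of the two forming bonds in the imaginary mode, and C6-C1 makes up 65% of the stretching of the two forming bonds in the imaginary mode. Between the partners, partner B has given up 0.13 e of charge at the transition state, and partner A has taken up 0.13 e of charge at the transition state.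

For the energies, barriers are counted from the separated molecules; unless something else is named they are given in electronic energy, in the gas phase, at B3LYP-D3(BJ)/def2-SVP. The frontier orbitals of the separate partners place the HOMO of partner B at -6.9 eV at B3LYP-D3(BJ)/def2-SVP and the LUMO of partner A at -2.3 eV at B3LYP-D3(BJ)/def2-SVP. The gap from the HOMO of partner B to the LUMO of partner A at B3LYP-D3(BJ)/def2-SVP, 4.6 eV, is smaller than the gap from the HOMO of partner A to the LUMO of partner B at B3LYP-D3(BJ)/def2-SVP, 6.8 eV. The step as a whole carries a reaction energy in electronic energy between the separate, relaxed molecules of the two sides at B3LYP-D3(BJ)/def2-SVP in the gas phase that comes to -14.1 kcal/mol. Going from the gas phase to the SMD (solvation model based on density) continuum model of toluene at B3LYP-D3(BJ)/def2-SVP, in electronic energy, raises the barrier, counted from the separated molecules, by 1.9 kcal/mol. Going from the gas phase to the SMD (solvation model based on density) continuum model of acetonitrile at B3LYP-D3(BJ)/def2-SVP, in electronic energy, raises the barrier, counted from the separated molecules, by 1.3 kcal/mol. One further single point gives a barrier of 13.2 kcal/mol in electronic energy above the separated molecules at B3LYP-D3(BJ)/6-31G(d)//B3LYP-D3(BJ)/def2-SVP in the gas phase. A second gives a barrier of 13.4 kcal/mol in electronic energy above the separated molecules at PBE0-D3(BJ)/def2-TZVP//B3LYP-D3(BJ)/def2-SVP in the gas phase. A third gives a barrier of 20.3 kcal/mol in electronic energy above the separated molecules at ωB97X-D/def2-TZVP//B3LYP-D3(BJ)/def2-SVP in the gas phase. The price of reaching the saddle point splits into three terms. The 24.4 kcal/mol of electronic energy to distort partner A, the 13.0 kcal/mol of electronic energy to distort partner B and the electronic interaction energy of -24.2 kcal/mol between them add up to the barrier of 13.2 kcal/mol in electronic energy above the separated molecules at B3LYP-D3(BJ)/def2-SVP in the gas phase. The blind forecast of 22.0 kcal/mol for the barrier in electronic energy above the separated molecules at B3LYP-D3(BJ)/def2-SVP in the gas phase lies 8.8 kcal/mol over the calculated value.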